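Student: Which bonds have to be made and broken in `CC(=O)[CH:9]=[N+:7]=[N-:5].CC[C:6](C)=[S:3]>>CC[C@@:6]1(C)[N:5]=[N:7][C@@H:9](C(C)=O)[S:3]1`, and how high is the barrier?

Tutor: C9-S3 and N5-C6 are the two bonds to be made, and as drawn no bond is lost altogether; C9-N7 drops to a single bond, and S3-C6 drops to a single bond. As drawn, from left to right, this step is a 1,3-dipolar cycloaddition of a diazo compound to a thiocarbonyl group. Look at the diazo compound `CC(=O)[CH:9]=[N+:7]=[N-:5]`. Its C9 carries one hydrogen and an acetyl group and is double-bonded to N7, which bears the formal positive charge, while the terminal N5 bears the formal negative charge. In the partner `CC[C:6](C)=[S:3]`, the thiocarbonyl carbon C6 is double-bonded to S3 and carries a methyl group and an ethyl group. The product `CC[C@@:6]1(C)[N:5]=[N:7][C@@H:9](C(C)=O)[S:3]1` has a ring of five atoms, running S3, C6, N5, N7, C9, with N7-N5 drawn as a double bond and no formal charges. Both C6 and C9 are stereocentres in that drawing.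

The barriers told here are electronic energies, all at B3LYP-D3(BJ)/def2-SVP; every structure stays as optimised in the gas phase; a solvent model changes the energy alone; a barrier is counted from the separated molecules. The barrier of this step is 5.1 kcal/mol in the gas phase, 6.3 kcal/mol in a conductor-like polarizable continuum model of toluene, a shift of +1.2 kcal/mol with the change of medium. In the class as counted, 46 steps, this change of medium moves the barrier by +0.9 kcal/mol in the median; +0.4 kcal/mol to +1.4 kcal/mol covers eight of ten steps; this step, itself counted, lies within that span. For a further step that belongs to this class, the barrier in the conductor-like model of toluene is estimated as the one in the gas phase plus 0.9 kcal/mol; the margin that goes with the estimate is 0.5 kcal/mol (so far does the span reach from its median); the margin takes up the spread of the shift: how near a continuum model comes to a real solvent is another matter; more than half of the median shift is margin here (0.5 kcal/mol of 0.9 kcal/mol): the direction carries to a further step, the size much less so. Worked through for this step, 5.1 kcal/mol plus 0.9 kcal/mol equals 6.0 kcal/mol, and the calculation in the conductor-like model of toluene has 6.3 kcal/mol, so that 0.3 kcal/mol lies between the two, inside the margin; without the 0.9 kcal/mol of the rule the gap is 1.2 kcal/mol.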